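Which barrier does the step `C=[CH:1][O:8][CH2:5][O:7]N>>[O:8]=[CH2:5].C=[CH:1][O:7]N` have, given that C1-O7 has to be made and C1-O8 and C5-O7 have to be broken, and what margin belongs to a further step of its class? In this step a carbon-oxygen bond forms, two carbon-oxygen bonds break and a carbon-oxygen single bond becomes a double bond; the steps of its class, steps that start from one molecule, taken from two public data sets and computed anew, all share this pattern of bonds between the same elements. In the steps of one class the same bonds change and the same ones share an atom; the members have at most 10 non-hydrogen atoms.

The reactant `C=[CH:1][O:8][CH2:5][O:7]N` is an open chain with no ring in it. C1 is the inner carbon of a vinyl group: it carries one hydrogen and a double bond to an unlabelled methylene end. O8 joins C1 to the methylene carbon C5, which carries two hydrogens. O7 is the second oxygen on C5, and its other neighbour is the nitrogen of an amino group. At the saddle point C1, O8, C5 and O7 form a ring of four atoms. C1-O7 forms between the vinyl carbon and the oxygen that bears the amino group. C1-O8 breaks, which parts the vinyl group from O8. C5-O7 breaks, which parts the oxygen with the amino group from the methylene carbon. C5-O8 rises to a double bond. The one molecule gives two: formaldehyde `[CH2:5]=[O:8]`, where C5 bears O8 and its two hydrogens, and `C=[CH:1][O:7]N`, where the new bond C1-O7 puts the vinyl group on the oxygen of the amino group.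

In this class one molecule passes through the saddle point; level, geometries and harmonic frequencies: B3LYP-D3(BJ)/def2-SVP; an ideal gas, 298.15 K, 1 atm; barriers count from the minimum at the reactant end of the path. From electronic to Gibbs free energy a barrier adds three changes: zero-point energy, thermal enthalpy, and entropy times minus the temperature. This step has an electronic barrier of 71.4 kcal/mol; in free energy it stands at 69.4 kcal/mol: a correction of -2.0 kcal/mol. 110 of this class's steps give a median correction of -2.1 kcal/mol; their middle four fifths span -3.4 kcal/mol to -0.9 kcal/mol; the step told here lies inside that range. A margin of 1.3 kcal/mol around the electronic barrier less 2.1 kcal/mol took in at least four in five of these steps: keep it for a further step. The rule's answer for this step is 69.3 kcal/mol, the calculated barrier 69.4 kcal/mol; they part by 0.1 kcal/mol: inside the margin.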